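Which number is the barrier of the step `CC(=O)[N:6]1[CH2:9][CH:8]=[C:3]1C1CCC1>>CC(=O)/[N:6]=[C:3](\C1CCC1)[CH:8]=[CH2:9]`, and what does that number depend on?

The reactant `CC(=O)[N:6]1[CH2:9][CH:8]=[C:3]1C1CCC1` holds two four-membered rings: a cyclobutyl group, and a ring with one nitrogen and three carbons. The acetyl group stands on N6. The cyclobutyl group stands on C3, and C3 is joined by the drawn double bond to C8. C8 bears one hydrogen, and the methylene carbon C9 links C8 back to N6. The drawn product `[CH2:9]=[CH:8]/[C:3](=[N:6]/C(C)=O)C1CCC1` keeps the acetyl group on N6 and the cyclobutyl group on C3, and the nitrogen ring is gone. Comparing the two drawings, N6-C9 breaks. N6-C3 rises to a double bond, C8-C9 rises to a double bond, and C3-C8 drops to a single bond.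

As drawn, from left to right, this step is a ring opening of N-acyl-2-azetines to N-acyl-1-azadienes.

This saddle point carries several numbers, each correct in its own setting. How high is the climb in the reference setting? From which point on the path is it counted? How far does it move when the same geometries are taken to other levels? And where does the step end?

The setting, unless another is named: electronic energy, ωB97M-V/def2-TZVP//B3LYP-D3(BJ)/def2-SVP, the gas phase, with a barrier measured from the reactant at its lowest located minimum. The calculation gives a barrier of 37.2 kcal/mol at ωB97M-V/def2-TZVP//B3LYP-D3(BJ)/def2-SVP in the gas phase, in electronic energy, above the reactant at its lowest located minimum.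

Now the starting point. The reactant is one molecule. The path ends on its side in a minimum, and that minimum is a starting point of its own. Counted from there, the step has a barrier of 37.1 kcal/mol at ωB97M-V/def2-TZVP//B3LYP-D3(BJ)/def2-SVP in the gas phase, in electronic energy, above the minimum at the reactant end of the path.

Next comes the level of theory, with the structures held as they are. On the geometries optimised at B3LYP-D3(BJ)/def2-SVP, the saddle point's and those of the minima on both sides, the barrier in electronic energy above the reactant at its lowest located minimum in the gas phase comes to 34.9 kcal/mol at B3LYP-D3(BJ)/def2-SVP, 33.1 kcal/mol at B3LYP-D3(BJ)/6-31G(d), 41.0 kcal/mol at ωB97X-D/def2-SVP, 39.0 kcal/mol at ωB97X-D/def2-TZVP and 37.2 kcal/mol at ωB97M-V/def2-TZVP.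

The level of the geometries serves as the reference for each shift. The first shift keeps that functional: from B3LYP-D3(BJ)/def2-SVP to B3LYP-D3(BJ)/6-31G(d)//B3LYP-D3(BJ)/def2-SVP the barrier, counted from the reactant at its lowest located minimum, falls by 1.8 kcal/mol; both barriers are in electronic energy in the gas phase. The other functional gives two shifts of its own: from B3LYP-D3(BJ)/def2-SVP to ωB97X-D/def2-SVP//B3LYP-D3(BJ)/def2-SVP the barrier, counted from the reactant at its lowest located minimum, rises by 6.1 kcal/mol; both barriers are in electronic energy in the gas phase, and from B3LYP-D3(BJ)/def2-SVP to ωB97X-D/def2-TZVP//B3LYP-D3(BJ)/def2-SVP the barrier, counted from the reactant at its lowest located minimum, rises by 4.1 kcal/mol; both barriers are in electronic energy in the gas phase.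

What remains is the energy of the product end of the step, where the open nitrogen chain stands with its terminal methylene.

The step shows a reaction energy of -6.7 kcal/mol at B3LYP-D3(BJ)/def2-SVP in the gas phase, in electronic energy, between the minima at the two ends of the path.

The path closes with a reaction energy of -6.6 kcal/mol at ωB97M-V/def2-TZVP//B3LYP-D3(BJ)/def2-SVP in the gas phase, in electronic energy, between the minima at the two ends of the path.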